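`F[C:3]F.C[SiH3:9]`

Start with what you can read straight off the drawing. C3 bears two fluorines, and those are its only two bonds. Si9 bears a methyl group and two hydrogens besides H9, the hydrogen that matters today. Here is the step as drawn: `F[C:3]F.C[SiH3:9]>>C[SiH2:9][CH:3](F)F`. Compare the two sides and you can list the changes yourself: C3-Si9 forms, C3-H9 forms, and Si9-H9 breaks. So H9 moves from Si9 to C3, and C3 ends bonded to Si9. The step drawn here, read from left to right, is an insertion of a singlet carbene into the Si-H bond of a hydrosilane.

Now put yourself in the place of a forecaster who had only these structures. The forecaster reasoned that H9 would carry a slight negative charge and would reach for the empty orbital on C3 in a hydride-like shift. The forecaster expected C3-H9 to change before Si9-H9. The silicon should turn electron-poor during that shift and should then swing in to the carbon lone pair. The path should therefore run in two stages, a hydride transfer and then a silyl recombination. The forecaster reasoned that making a carbon-silicon bond and a carbon-hydrogen bond at the cost of a weaker silicon-hydrogen bond would make the step strongly exothermic and give an early transition state. The two fluorines should damp the electrophilicity of the carbene, and the forecaster judged that this would leave a real barrier above the complex.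

Let us walk the path, and you will need two conventions for that. Energies are given in electronic energy at B3LYP-D3(BJ)/def2-SVP in the gas phase, unless something else is named, and a barrier is counted from the complex of the two partners. Also, by bond order is meant the Wiberg bond order in the IAO basis.

Keep your eye on C3-Si9 and Si9-H9 from here on: at 24% of the stretch of the path in which the bonds change the electronic energy at B3LYP-D3(BJ)/def2-SVP in the gas phase is 5.6 kcal/mol above the complex of the two partners, with C3-Si9 at 2.55 Å (bond order 0.17), C3-H9 at 2.21 Å (0.08), Si9-H9 at 1.50 Å (0.86).

Where does the transition state lie? The transition state comes at 68% of the stretch of the path in which the bonds change. The blind forecast that the transition state would be early does not hold: judged by how far the bond changes have come at the transition state, 49% on average (under 40% early, over 60% late), the transition state is central; the per cent of the stretch says where it lies on the way, which is another measure.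

Do the bonds change together or one after the other? The blind forecast that C3-H9 would change before Si9-H9 along the path stays open: the calculation does not settle it. Look at the atom H9: C3-H9 reaches half of its change at 72% of the stretch of the path in which the bonds change, and Si9-H9 reaches half of its change at 71% of that stretch.

And what shape does the path have? The blind forecast that the path would run in two stages does not hold: the path runs in one stage.

How high is the climb? The calculation yields a 13.7 kcal/mol barrier in electronic energy above the complex of the two partners at ωB97M-V/def2-TZVP//B3LYP-D3(BJ)/def2-SVP in the gas phase. Beside that stands a 12.2 kcal/mol barrier in electronic energy above the complex of the two partners at B3LYP-D3(BJ)/def2-SVP in the gas phase. The blind forecast of 11.0 kcal/mol for the barrier in electronic energy above the complex of the two partners at B3LYP-D3(BJ)/def2-SVP in the gas phase lies 1.2 kcal/mol under the calculated value and counts as a hit.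

Now read C3-H9 and Si9-H9 once more: at 97% of the stretch of the path in which the bonds change the electronic energy at B3LYP-D3(BJ)/def2-SVP in the gas phase is 15.5 kcal/mol below the complex of the two partners, with C3-Si9 at 1.93 Å (bond order 0.79), C3-H9 at 1.15 Å (0.88), Si9-H9 at 1.98 Å (0.06). At 97% of that stretch the path is not yet at its end: the energy there lies 41.9 kcal/mol above the minimum at the product end of the path. The step has a reaction energy of -57.4 kcal/mol in electronic energy between the minima at the two ends of the path at B3LYP-D3(BJ)/def2-SVP in the gas phase.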